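How far does the barrier of this ring closure move when we exchange the one group that sits directly on a reacting atom? Let us put the methylthio member on the board: `Fc1ccccc1[C:7]#[N+:5][S-:4].CS[C:6]#[C:3]C>>CS[c:6]1[c:7](-c2ccccc2F)[n:5][s:4][c:3]1C`. The partner `Fc1ccccc1[C:7]#[N+:5][S-:4]` offers a chain of three atoms, C7, N5 and S4, with a formal positive charge on N5 and a formal negative charge on S4. It meets a triple bond between C6 and C3. Two bonds form, C7-C6 and S4-C3. The product `CSc1c(-c2ccccc2F)nsc1C` holds a five-membered ring.

C3 carries a methyl group in both reactions. In `C[C:3]#[C:6]SC`, C6 carries the methylthio group, attached through its sulfur; in `C[C:3]#[C:6]CO`, C6 carries the hydroxymethyl group, attached through its methylene carbon. The varied group stands on C6, an atom that gains a bond, and C3, the neighbour of C6, gains the other bond. What happens to the barrier? Does the bond at C6 respond to the exchange, or the bond at C3, or neither? And where does each reaction end once the ring has closed?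

Let us fix our terms: energies are given in electronic energy at ωB97M-V/def2-TZVP//B3LYP-D3(BJ)/def2-SVP in the gas phase, unless something else is named, and a barrier is counted from the separated molecules. Turning to the exchange of the group on C6, from the hydroxymethyl member to the methylthio member the barrier in electronic energy above the separated molecules at ωB97M-V/def2-TZVP//B3LYP-D3(BJ)/def2-SVP in the gas phase goes down by 1.3 kcal/mol, from 12.2 kcal/mol to 10.9 kcal/mol.

With that in hand we look inside the two transition states. Bond orders are Wiberg bond orders in the IAO basis, at B3LYP-D3(BJ)/def2-SVP. We take C7-C6 and then S4-C3. The optimised structures show lengths of 2.34 Å for C7-C6 and 2.68 Å for S4-C3 at the transition state of the methylthio member and lengths of 2.31 Å for C7-C6 and 2.72 Å for S4-C3 at the transition state of the hydroxymethyl member. The two members are about the same in the C7-C6 distance, the share of its change in bond order that C7-C6 has made and the share of its change in bond order that S4-C3 has made, all at the transition state. Now the bond at the neighbouring carbon: S4-C3 at the transition state of the methylthio member, 2.68 Å, is shorter than that bond at the transition state of the hydroxymethyl member, 2.72 Å.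

Which of the two new bonds has come further in each structure? At the transition state of the methylthio member, S4-C3 and C7-C6 are about equally far along, and at the transition state of the hydroxymethyl member, S4-C3 and C7-C6 are about equally far along. Where on the path do these saddle points stand? The transition state is early in both members.

Where does the step end? The reaction energy in electronic energy between the separate, relaxed molecules of the two sides at ωB97M-V/def2-TZVP//B3LYP-D3(BJ)/def2-SVP in the gas phase for the methylthio member, -85.1 kcal/mol, is higher than that for the hydroxymethyl member, -87.2 kcal/mol. One more pair of barriers remains. The barrier in electronic energy above the separated molecules at B3LYP-D3(BJ)/def2-SVP in the gas phase for the hydroxymethyl member, 8.2 kcal/mol, and that for the methylthio member, 7.5 kcal/mol, are about the same.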